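`C[C:2](C)=[S+:6][O-:7].CC(=O)[C:5]#[CH:8]`

Two bonds have to be made in this step: C2-C8 and O7-C5. C2-C8 joins the sulfine carbon, which carries two methyl groups, to the terminal alkyne carbon, which carries hydrogen. O7-C5 joins the sulfine oxygen to the internal alkyne carbon, which carries the acetyl group. C2-S6, drawn double in the sulfine `C[C:2](C)=[S+:6][O-:7]`, drops to a single bond. C8-C5, drawn triple in the alkyne `CC(=O)[C:5]#[CH:8]`, is drawn double in `CC(=O)[C:5]1=[CH:8][C:2](C)(C)[S:6][O:7]1`. Written as one line, the change is `C[C:2](C)=[S+:6][O-:7].CC(=O)[C:5]#[CH:8]>>CC(=O)[C:5]1=[CH:8][C:2](C)(C)[S:6][O:7]1`. In `CC(=O)[C:5]1=[CH:8][C:2](C)(C)[S:6][O:7]1` the atoms C5, C8, C2, S6 and O7 make up a ring of five atoms. Going round it, C5 is double-bonded to C8, C8 is bonded to C2, C2 to S6, S6 to O7, and O7 back to C5. The two methyl groups stay on C2, the acetyl group stays on C5 and the hydrogen stays on C8. The formal positive charge on S6 and the formal negative charge on O7 of the sulfine are absent from the drawn ring. The step drawn here, read from left to right, is a 1,3-dipolar cycloaddition of a sulfine (a thiocarbonyl oxide) to an alkyne.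

The two new bonds are followed here by their lengths and by their bond orders; by bond order is meant the Wiberg bond order in the IAO basis, by charge the IAO charge. Several things are open at this stage. Does the path pass through a single stage, or through more? Where on it does the transition state lie? How high is that point? Do C2-C8 and O7-C5 change together, or one after the other? And what energy separates the two ends of the path?

The level is B3LYP-D3(BJ)/def2-SVP in the gas phase and the energies are given in electronic energy, unless something else is named; a barrier is counted from the complex of the two partners. The account starts near the beginning of the stretch in which the bonds change, at the two pairs of atoms that the ring will join, C2 with C8 and O7 with C5, and at the energy there. 4% into the stretch of the path in which the bonds change, the electronic energy at B3LYP-D3(BJ)/def2-SVP in the gas phase stands at 12.0 kcal/mol above the complex of the two partners; C2-C8 is 2.53 Å long (bond order 0.08), O7-C5 is 2.62 Å long (0.05).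

The next thing to look at is the shape of the whole profile. The path runs in one stage. The place of its highest point comes next. The transition state lies at 33% of the stretch of the path in which the bonds change, and judged by how far the bond changes have come, the transition state is early. Now the height of that point. The climb to the transition state comes out as a barrier of 19.8 kcal/mol in electronic energy above the complex of the two partners at B3LYP-D3(BJ)/def2-SVP in the gas phase. Beside it stands a barrier of 27.2 kcal/mol in electronic energy above the complex of the two partners at ωB97M-V/def2-TZVP//B3LYP-D3(BJ)/def2-SVP in the gas phase.

The two new bonds remain to be compared. Which of them moves ahead along the path? Along the path O7-C5 lags behind C2-C8. To see this in the molecule, the same two pairs of atoms are looked at once more at the top of the profile. 33% into the stretch of the path in which the bonds change, the electronic energy at B3LYP-D3(BJ)/def2-SVP in the gas phase stands at 19.8 kcal/mol above the complex of the two partners; C2-C8 is 2.07 Å long (bond order 0.42), O7-C5 is 2.37 Å long (0.21). The point at 33% of that stretch is not the path's end: its energy stands 73.3 kcal/mol above the minimum at the product end of the path. The step as a whole has a reaction energy of -53.5 kcal/mol in electronic energy between the minima at the two ends of the path at B3LYP-D3(BJ)/def2-SVP in the gas phase. Oxidised sulfur needs a larger basis than def2-SVP. For steps of this kind the more reliable ωB97M-V/def2-TZVP puts the reaction energy about 8 kcal/mol higher than B3LYP-D3(BJ)/def2-SVP does, which would make it about -46 kcal/mol for this step.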